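The open-chain reactant `C[C:9](C)=[CH:4]/[C:7](O)=[CH:1]\O` is a chain of four reacting carbons, C9, C4, C7 and C1, drawn with double bonds at both ends. C9 carries two methyl groups. C4 carries only a hydrogen. C7 carries a hydroxyl group, and C1 carries a hydroxyl group and a hydrogen. In the product `CC1(C)C=C(O)C1O` the same four carbons make up a four-membered ring, and every substituent stays on its carbon.

Which bonds have to change? C9-C1 forms, and this is the one new bond of the step. C9-C4 drops to a single bond, C7-C1 drops to a single bond, and C7-C4 rises to a double bond. With labels the step reads `C[C:9](C)=[CH:4]/[C:7](O)=[CH:1]\O>>C[C:9]1(C)[CH:4]=[C:7](O)[CH:1]1O`. At the transition state the reacting atoms form a ring of four atoms.

What would one expect from the structures alone? The forecaster reasoned that the two ends of the chain would turn in the same sense and join through a single cyclic arrangement, so that no intermediate should appear on the way. The forecaster argued that the small ring would cost the open chain its conjugation and should therefore lie above the reactant in energy. From this it reasoned that the highest point should look like the ring, with the two ends already brought together and turned. The forecaster thought that the methyl groups on C9 and the two hydroxyl groups would do little to ease the closure, so that the climb should be a costly one.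

Two conventions are needed for what comes next. On energies, energies are given in electronic energy at B3LYP-D3(BJ)/def2-SVP in the gas phase, unless something else is named, and a barrier is counted from the minimum at the reactant end of the path. On bonding, bond orders are Wiberg bond orders in the IAO basis.

Where do the two chain ends stand on the way up? The thing to look at is the gap between C9 and C1: at 27% of the stretch of the path in which the bonds change the electronic energy at B3LYP-D3(BJ)/def2-SVP in the gas phase is 43.3 kcal/mol above the minimum at the reactant end of the path, with C9-C1 at 2.47 Å (bond order 0.26).

Where on this stretch does the top lie? In the calculation the transition state comes at 47% of the stretch of the path in which the bonds change. On that placement, the blind forecast that the transition state would be late does not hold: judged by how far the bond changes have come, the transition state is central.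

How high is the top? The path's own geometry level yields a 47.5 kcal/mol barrier in electronic energy above the minimum at the reactant end of the path at B3LYP-D3(BJ)/def2-SVP in the gas phase. A single-point energy on the same geometries yields a 49.5 kcal/mol barrier in electronic energy above the minimum at the reactant end of the path at ωB97M-V/def2-TZVP//B3LYP-D3(BJ)/def2-SVP in the gas phase. As for the height, the blind forecast of 42.0 kcal/mol for the barrier in electronic energy above the minimum at the reactant end of the path at B3LYP-D3(BJ)/def2-SVP in the gas phase came out 5.5 kcal/mol too low.

What does the molecule look like beyond the top? The same pair of carbons is again the place to look, now on the product side: at 74% of the stretch of the path in which the bonds change the electronic energy at B3LYP-D3(BJ)/def2-SVP in the gas phase is 38.9 kcal/mol above the minimum at the reactant end of the path, with C9-C1 at 2.02 Å (bond order 0.72).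

Does anything interrupt the run from open chain to ring? The blind forecast that the path would run in one stage holds: the path runs in one stage.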